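Which groups sit on the reacting atoms? The step as drawn is `C[N+:4](=[CH2:3])[N-:7]C(=O)C(F)(F)F.COCC[C:8]#[CH:6]>>COCC[C:8]1=[CH:6][N:7](C(=O)C(F)(F)F)[N:4](C)[CH2:3]1`. N4 carries a methyl group and the positive charge, and it stands between the methylene end C3 and N7. N7 carries the negative charge and the trifluoroacetyl group. In the other molecule C6 is the terminal carbon of the triple bond, and C8 bears the methoxyethyl chain. C3-C8 and N7-C6 are new bonds, C3-N4 drops to a single bond, and C8-C6 goes from triple to double. The product holds a ring of five atoms.

The step drawn here, read from left to right, is a 1,3-dipolar cycloaddition of an azomethine imine to an alkyne.

How high should the climb be? The forecaster reasoned that the trifluoroacetyl group would spread the negative charge onto its carbonyl oxygen. It reasoned that a dipole stabilized this way should face a raised barrier. The forecaster thought the methoxyethyl chain too weak a donor to activate the alkyne. The forecaster expected a real cost for distorting both partners. It guessed a barrier in the range common to a stabilized dipole and an unactivated alkyne.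

What should the whole step release? The forecaster reasoned that turning an alkyne pi bond and a carbon-nitrogen pi bond into two sigma bonds should be strongly downhill. It expected a further gain from a conjugated unit through N7 and the new double bond. It expected the lost delocalization onto the trifluoroacetyl group to temper that gain.

Which number is the barrier? Unless the sentence names something else, read every energy as electronic energy at ωB97M-V/def2-TZVP on geometries from B3LYP-D3(BJ)/def2-SVP in the gas phase and every barrier as measured from the separated molecules. The calculation places the saddle point at a barrier that comes to 15.6 kcal/mol above the separated molecules, in electronic energy at ωB97M-V/def2-TZVP//B3LYP-D3(BJ)/def2-SVP in the gas phase. The blind forecast of 19.0 kcal/mol for the barrier in electronic energy above the separated molecules at ωB97M-V/def2-TZVP//B3LYP-D3(BJ)/def2-SVP in the gas phase came out 3.4 kcal/mol too high.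

What do the other kinds of energy make of it? Zero-point energy is the vibrational energy that a molecule keeps even in its lowest state. With that term the count comes to a barrier that comes to 16.7 kcal/mol above the separated molecules, in electronic energy with zero-point energy at ωB97M-V/def2-TZVP//B3LYP-D3(BJ)/def2-SVP in the gas phase. Enthalpy brings a barrier that comes to 16.3 kcal/mol above the separated molecules, in enthalpy at ωB97M-V/def2-TZVP//B3LYP-D3(BJ)/def2-SVP in the gas phase. Free energy brings a barrier that comes to 29.5 kcal/mol above the separated molecules, in free energy (harmonic, 1 atm) at ωB97M-V/def2-TZVP//B3LYP-D3(BJ)/def2-SVP in the gas phase. The treatment of the low modes leaves a barrier that comes to 30.6 kcal/mol above the separated molecules, in free energy (low modes after Grimme, 1 atm) at ωB97M-V/def2-TZVP//B3LYP-D3(BJ)/def2-SVP in the gas phase. A change of standard state brings a barrier that comes to 27.6 kcal/mol above the separated molecules, in free energy (harmonic, 1 M) at ωB97M-V/def2-TZVP//B3LYP-D3(BJ)/def2-SVP in the gas phase. The same change with the low-mode treatment brings a barrier that comes to 28.7 kcal/mol above the separated molecules, in free energy (low modes after Grimme, 1 M) at ωB97M-V/def2-TZVP//B3LYP-D3(BJ)/def2-SVP in the gas phase.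

From where is the count made? The two partners also form a complex, and from there the calculation finds a barrier that comes to 22.1 kcal/mol above the complex of the two partners, in electronic energy at ωB97M-V/def2-TZVP//B3LYP-D3(BJ)/def2-SVP in the gas phase. The same start in free energy shows a barrier that comes to 22.4 kcal/mol above the complex of the two partners, in free energy (low modes after Grimme, 1 atm) at ωB97M-V/def2-TZVP//B3LYP-D3(BJ)/def2-SVP in the gas phase.

How far apart do the two zeros lie at the geometry level?
Counted from the complex of the two partners the barrier in electronic energy at B3LYP-D3(BJ)/def2-SVP in the gas phase is 9.7 kcal/mol higher than counted from the separated molecules. One caution: in a basis of this size each partner borrows the other's basis functions once the two are close, which lowers the complex and the transition state by a few kcal/mol against the separated molecules (basis-set superposition).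

Where does the step lead? On the energy of the whole step, the blind forecast of -42.0 kcal/mol for the reaction energy in electronic energy between the separate, relaxed molecules of the two sides at ωB97M-V/def2-TZVP//B3LYP-D3(BJ)/def2-SVP in the gas phase came out 17.8 kcal/mol too high. The step has a reaction energy that comes to -48.5 kcal/mol between the minima at the two ends of the path, in electronic energy at ωB97M-V/def2-TZVP//B3LYP-D3(BJ)/def2-SVP in the gas phase. The calculation also shows a reaction energy that comes to -59.8 kcal/mol between the separate, relaxed molecules of the two sides, in electronic energy at ωB97M-V/def2-TZVP//B3LYP-D3(BJ)/def2-SVP in the gas phase. The geometry level returns a reaction energy that comes to -48.7 kcal/mol between the minima at the two ends of the path, in electronic energy at B3LYP-D3(BJ)/def2-SVP in the gas phase.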